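Let us draw the anion and read it slowly: `C[C:4](=O)[O:3][N-:2][C:1](=[O:8])[CH2:5]CC(F)F`. The formal negative charge sits on N2. N2 has two neighbours. One is C1, a carbonyl carbon that holds O8 by a double bond; the other is O3, the oxygen that links N2 to C4. C4 is the carbonyl carbon of an acetyl group. C1 also carries C5, a methylene carbon, and from C5 the chain runs through one further methylene to a carbon with two fluorines. Now we write the whole step out: `C[C:4](=O)[O:3][N-:2][C:1](=[O:8])[CH2:5]CC(F)F>>C[C:4](=O)[O-:3].FC(F)C[CH2:5][N:2]=[C:1]=[O:8]`. As drawn, from left to right, this step is a Lossen rearrangement of an O-acyl hydroxamate anion to an isocyanate and a carboxylate ion.

We compare the two sides of the arrow. C5-N2 forms, C5-C1 breaks and N2-O3 breaks, so one new bond stands against two lost ones. O3 leaves with the acetyl group and carries the formal negative charge in `CC(=O)[O-]`. N2 keeps C1 and gains C5, and C1-N2 rises to a double bond in `O=C=NCCC(F)F`. The fluorine-bearing end of the chain is the same on both sides. The drawing alone leaves open how the three bonds share out the work.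

For the walk along the path, here the level is B3LYP-D3(BJ)/ma-def2-SVP (with p functions on hydrogen) in a conductor-like polarizable continuum model of water, energies are told in electronic energy and a barrier is measured from the minimum at the reactant end of the path, save where something else is named; the geometries were optimised in that medium too. For our talk of bonds, bond orders are Wiberg bond orders in the IAO basis and charges are IAO charges. We put our finger on C5, C1, N2 and O3, the atoms of the three changing bonds. The point at 1% of the stretch of the path in which the bonds change has an electronic energy at B3LYP-D3(BJ)/ma-def2-SVP (with p functions on hydrogen) in a conductor-like polarizable continuum model of water of 9.2 kcal/mol above the minimum at the reactant end of the path, with 2.33 Å for C5-N2 (bond order 0.03), 1.56 Å for C5-C1 (0.92), 1.64 Å for N2-O3 (0.80).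

Where does the transition state lie? The transition state is reached at 43% of the stretch of the path in which the bonds change. The three forming and breaking bonds have made 50% of their change in bond order at the transition state, on average: by that measure (under 40% early, over 60% late) it is central; where it lies on the way, in per cent of the stretch, is another measure. How high is that point? The calculation has a barrier that comes to 28.9 kcal/mol in electronic energy above the minimum at the reactant end of the path at B3LYP-D3(BJ)/ma-def2-SVP (with p functions on hydrogen) in a conductor-like polarizable continuum model of water. Beside it stands a barrier that comes to 31.6 kcal/mol in electronic energy above the minimum at the reactant end of the path at ωB97M-V/def2-TZVP//B3LYP-D3(BJ)/ma-def2-SVP (with p functions on hydrogen) in a conductor-like polarizable continuum model of water.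

Do the three bonds change together or one after the other? Along the path C5-N2 lags behind N2-O3, and along the path C5-C1 lags behind N2-O3. Along the path the bonds change in one stage. And at the transition state itself, how does N2-O3 stand against C5-N2 and C5-C1? N2-O3 is further along than C5-N2 at the transition state, and N2-O3 is further along than C5-C1 at the transition state.

We go back to the same three bonds, C5-N2, C5-C1 and N2-O3, one more time. The point at 50% of the stretch of the path in which the bonds change has an electronic energy at B3LYP-D3(BJ)/ma-def2-SVP (with p functions on hydrogen) in a conductor-like polarizable continuum model of water of 27.7 kcal/mol above the minimum at the reactant end of the path, with 1.98 Å for C5-N2 (bond order 0.41), 1.81 Å for C5-C1 (0.43), 2.26 Å for N2-O3 (0.14). At 50% of that stretch the path is not yet at its end: the energy there lies 59.6 kcal/mol above the minimum at the product end of the path. The reaction has a -31.9 kcal/mol reaction energy in electronic energy between the minima at the two ends of the path at B3LYP-D3(BJ)/ma-def2-SVP (with p functions on hydrogen) in a conductor-like polarizable continuum model of water.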